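Question: for the rearrangement `C[n:6]1[nH][cH:7][n:4][c:3]1=O>>C[N:6]1N[CH:7]1[N:4]=[C:3]=O`, how high is the barrier, and how much does the number depend on the level at which it is evaluated?

Answer. One new bond, N6-C7, forms, and one old bond, N6-C3, breaks. In the reactant `C[n:6]1[nH][cH:7][n:4][c:3]1=O` the methyl-bearing nitrogen N6 is bonded to the carbonyl carbon C3 inside a five-membered ring, and C7 is joined to N4, which in turn is joined to C3. In the product `C[N:6]1N[CH:7]1[N:4]=[C:3]=O` N6 has let go of C3 and holds C7, so a three-membered ring of N6, its neighbouring nitrogen and C7 has closed. N4 now hangs from that small ring as part of a chain that runs from N4 through C3 to the oxygen. Along the way C7-N4 drops to a single bond and C3-N4 rises to a double bond.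

At the saddle point the reacting atoms N6, C7, N4 and C3 form a ring of four atoms: N6 passes from one end of the C7, N4, C3 chain to the other end.

The saddle point and the minima on both sides were optimised at B3LYP-D3(BJ)/def2-SVP in the gas phase; every other level is a single point on those geometries. Three questions are open. How high is the barrier at the level of the geometries? What do the other levels give for it? By how much, and in which direction, does each differ from the geometries' own level?

As a convention for what comes next, energies are given in electronic energy at B3LYP-D3(BJ)/def2-SVP in the gas phase, unless something else is named, and a barrier is counted from the minimum at the reactant end of the path.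

For the climb to the four-atom ring, the optimisation level yields a barrier of 82.4 kcal/mol in electronic energy above the minimum at the reactant end of the path at B3LYP-D3(BJ)/def2-SVP in the gas phase. With the dispersion term left out of the name, the single points give a barrier of 82.2 kcal/mol in electronic energy above the minimum at the reactant end of the path at B3LYP/def2-SVP//B3LYP-D3(BJ)/def2-SVP in the gas phase. The remaining level returns a barrier of 78.2 kcal/mol in electronic energy above the minimum at the reactant end of the path at ωB97M-V/def2-TZVP//B3LYP-D3(BJ)/def2-SVP in the gas phase.

The reaction energies are taken in the same order. The two ends of the path are separated by a reaction energy of 37.4 kcal/mol in electronic energy between the minima at the two ends of the path at B3LYP-D3(BJ)/def2-SVP in the gas phase. Next comes a reaction energy of 36.4 kcal/mol in electronic energy between the minima at the two ends of the path at B3LYP/def2-SVP//B3LYP-D3(BJ)/def2-SVP in the gas phase. The remaining level has a reaction energy of 34.5 kcal/mol in electronic energy between the minima at the two ends of the path at ωB97M-V/def2-TZVP//B3LYP-D3(BJ)/def2-SVP in the gas phase.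

Now the shifts against the geometries' own level. In electronic energy in the gas phase, the change from B3LYP-D3(BJ)/def2-SVP to B3LYP/def2-SVP//B3LYP-D3(BJ)/def2-SVP moves the barrier, counted from the minimum at the reactant end of the path, by 0.2 kcal/mol, which counts as about the same. In electronic energy in the gas phase, the change from B3LYP-D3(BJ)/def2-SVP to ωB97M-V/def2-TZVP//B3LYP-D3(BJ)/def2-SVP lowers the barrier, counted from the minimum at the reactant end of the path, by 4.2 kcal/mol.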